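Two bonds have to be made in `Fc1ccccc1[C:9]#[N+:6][S-:8].C1CC1[C:2]#[CH:5]>>Fc1ccccc1-[c:9]1[n:6][s:8][c:2](C2CC2)[cH:5]1`: C9-C5 and S8-C2. Nothing has to be broken outright. C9-N6 and C5-C2 remain as bonds at reduced order, each drawn triple on the left and as a ring bond on the right.

Take the left side one partner at a time. One is a nitrile sulfide: a fluorophenyl ring carries C9, C9 is triple-bonded to N6, and N6 is bonded to S8, which ends the chain. N6 bears a formal plus charge and S8 a formal minus charge. The ends of this three-atom chain are C9 and S8. The other partner is cyclopropylacetylene, a terminal alkyne. C5 carries the hydrogen and C2 carries the cyclopropyl ring, with a triple bond between them.

Which end goes to which? The product as drawn settles that. C9 bonds to C5, the carbon with the hydrogen, and S8 bonds to C2, the carbon with the cyclopropyl ring. Three atoms from one partner and two from the other give a five-membered ring, running C9, N6, S8, C2, C5 and back to C9. This ring is an isothiazole, and N6 and S8 stay bonded to each other in it. The fluorophenyl ring stays on C9, beside N6. The cyclopropyl ring stays on C2, beside S8. C5 keeps its hydrogen and stands between C9 and C2. The product is drawn with no formal charges. The fluorine stays on the ring carbon next to the one that bears C9, and the three-membered ring comes through intact as drawn.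

How high is the barrier to building this ring?

Energies are electronic, at B3LYP-D3(BJ)/def2-SVP; the barrier is counted from the complex of the two partners; each number in a solvent rests on single points at the gas-phase geometries and is set against the gas phase; 0.5 kcal/mol or less counts as about the same. The calculation gives this step a barrier of 16.2 kcal/mol in the gas phase. Acetonitrile lowers the barrier by 0.3 kcal/mol in the conductor-like model and lowers it by 0.5 kcal/mol in SMD: both count as about the same as in the gas phase. Toluene lowers the barrier by 0.1 kcal/mol in the conductor-like model and lowers it by 0.1 kcal/mol in SMD: both count as about the same as in the gas phase. Between the two solvents in the conductor-like model the barrier differs by 0.2 kcal/mol, which counts as about the same. The charges are IAO charges. The labelled atoms are C9, N6 and S8 of the nitrile sulfide and C2 and C5 of the alkyne, and at them C9-C5 and S8-C2 form while C9-N6 and C5-C2 remain at reduced order. At the transition state the labelled atoms bear about as much charge, signs aside, as at the reactant end of the path. In every 100 steps computed alike whose labelled atoms bear about as much charge, signs aside, at the transition state, acetonitrile in the conductor-like model lowers the barrier in 46, raises it in 18 and leaves it about the same in 36: this step belongs to the 36 with about the same barrier; in SMD acetonitrile leaves this step's barrier about the same.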